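In the step `O=[c:7]1[o:6][n:5][c:2](-[c:4]2ccc(-c3ccccc3F)cc2)[o:9]1>>O=[C:7]=[O:6].Fc1ccccc1-c1cc[c:4]([N:5]=[C:2]=[O:9])cc1`, an aryl group sits on C2 of a five-membered ring, attached through its ring carbon C4, and the ring nitrogen N5 stands next to C2. The step drawn here, read from left to right, is a loss of carbon dioxide from a dioxazolone to an isocyanate (the Lossen type). The five-membered ring of `O=[c:7]1[o:6][n:5][c:2](-[c:4]2ccc(-c3ccccc3F)cc2)[o:9]1` runs C2, N5, O6, C7, O9 and back to C2. As drawn, C2 is double-bonded to N5, and N5 has a single bond to O6 and carries no substituent. C2 has three neighbours: C4, N5 and O9. The carbonyl carbon C7 stands between the ring oxygens O6 and O9 and carries an exocyclic oxygen. C4 belongs to a para-disubstituted benzene ring. The carbon opposite C4 bears a further benzene ring, which has a fluorine on the carbon ortho to the link between the two benzene rings. Neither the fluorine nor the further ring has a bond on the list of changes. Three bonds break: C4-C2, N5-O6 and C7-O9. These three breaks open the five-membered ring and detach the aryl group from C2. One new bond forms, C4-N5, which places the aryl group on the nitrogen. C2-O9 rises to a double bond, giving the isocyanate `[O:9]=[C:2]=[N:5][c:4]1ccc(-c2ccccc2F)cc1`, in which N5 bears the aryl group and C2 bears only N5 and O9. O6-C7 rises to a double bond, and C7 departs with its two oxygens as carbon dioxide, `O=C=O`.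
The geometries come from B3LYP-D3(BJ)/def2-SVP; the barriers, electronic energies in the gas phase, count from the reactant at its lowest located minimum. The barrier of this step: 49.9 kcal/mol at M06-2X/def2-TZVP; 45.2 kcal/mol at ωB97M-V/def2-TZVP; the move, -4.7 kcal/mol. That move has a median of -4.2 kcal/mol in its class (132 steps computed alike) and runs from -4.8 kcal/mol to -3.6 kcal/mol in eight of ten: this step lies inside that span. In eight of ten or more of these steps the class's median, added to the barrier at M06-2X/def2-TZVP, gave the barrier at ωB97M-V/def2-TZVP to within 0.6 kcal/mol: on a next step of the class computed alike allow for that much. On this step itself 49.9 kcal/mol with the median added gives 45.7 kcal/mol, 0.5 kcal/mol from the 45.2 kcal/mol at ωB97M-V/def2-TZVP: within that allowance.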